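For the step `C[N+:8](C)([CH2-:9])[CH2:1][CH2:5]C1CCC1>>C[N:8](C)[CH3:9].C1CC([CH:5]=[CH2:1])C1`, how high is the barrier at each of several levels of theory, and what does going to each level do to it?

H5-C9 forms, H5-C5 breaks and C1-N8 breaks, and C5-C1 rises to a double bond. In the reactant `C[N+:8](C)([CH2-:9])[CH2:1][CH2:5]C1CCC1`, C9 is the carbon with the formal negative charge, and it is bonded to N8, the nitrogen with the formal positive charge. N8 also carries two methyl groups and C1. C1 is bonded to C5, and C5 carries H5 and the four-membered ring. H5 therefore has to pass from C5 to C9, and N8 has to part from C1. The products are `C[N:8](C)[CH3:9]`, in which N8 carries three methyl groups, and `[CH2:1]=[CH:5]C1CCC1`, in which the four-membered ring stays intact and bears a double bond between C5 and C1. As drawn, from left to right, this step is an alpha',beta elimination of a free ammonium ylide over five centres, the ylide carbon taking the beta hydrogen, giving an alkene and a tertiary amine.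

How high is the saddle point on the way from `[CH2-][N+](C)(C)CCC1CCC1` to these products? How far does that height differ from one level to another? And how much energy lies between the two sides of the reaction?

The saddle point and the minima on both sides were optimised at B3LYP-D3(BJ)/def2-SVP in the gas phase, and every other level named here is a single point on those geometries. Energies are given in electronic energy at B3LYP-D3(BJ)/def2-SVP in the gas phase, unless something else is named, and a barrier is counted from the reactant at its lowest located minimum.

The shifts come first, one level at a time. In the opening single point, set against B3LYP-D3(BJ)/def2-SVP, B3LYP/6-31G(d)//B3LYP-D3(BJ)/def2-SVP moves the barrier, counted from the reactant at its lowest located minimum, by 0.5 kcal/mol, which counts as about the same, both in electronic energy in the gas phase. What does a change of functional at the same basis set do? Here, set against B3LYP-D3(BJ)/def2-SVP, PBE0-D3(BJ)/def2-SVP//B3LYP-D3(BJ)/def2-SVP raises the barrier, counted from the reactant at its lowest located minimum, by 1.9 kcal/mol, both in electronic energy in the gas phase. The next level brings another functional and another basis set at once, and for this pair, set against B3LYP-D3(BJ)/def2-SVP, ωB97M-V/def2-TZVP//B3LYP-D3(BJ)/def2-SVP raises the barrier, counted from the reactant at its lowest located minimum, by 8.9 kcal/mol, both in electronic energy in the gas phase. Two levels remain, and they share one functional and differ in basis set. For the first of them, set against B3LYP-D3(BJ)/def2-SVP, ωB97X-D/6-311+G(d,p)//B3LYP-D3(BJ)/def2-SVP raises the barrier, counted from the reactant at its lowest located minimum, by 6.9 kcal/mol, both in electronic energy in the gas phase. For the second, set against B3LYP-D3(BJ)/def2-SVP, ωB97X-D/def2-SVP//B3LYP-D3(BJ)/def2-SVP raises the barrier, counted from the reactant at its lowest located minimum, by 5.6 kcal/mol, both in electronic energy in the gas phase.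

Now the heights themselves, in the same order of levels. As for what the calculation gives, the barrier in electronic energy above the reactant at its lowest located minimum in the gas phase, always with the saddle point and the minima on both sides as optimised at B3LYP-D3(BJ)/def2-SVP, comes to 6.8 kcal/mol at B3LYP-D3(BJ)/def2-SVP, 7.3 kcal/mol at B3LYP/6-31G(d), 8.7 kcal/mol at PBE0-D3(BJ)/def2-SVP, 15.7 kcal/mol at ωB97M-V/def2-TZVP, 13.7 kcal/mol at ωB97X-D/6-311+G(d,p) and 12.4 kcal/mol at ωB97X-D/def2-SVP.

At the end of the path stand `CN(C)C` and `C=CC1CCC1`, and the remaining question is how much energy separates them from `[CH2-][N+](C)(C)CCC1CCC1`. The geometry's own level yields a -40.7 kcal/mol reaction energy in electronic energy between the separate, relaxed molecules of the two sides at B3LYP-D3(BJ)/def2-SVP in the gas phase. The opening single point yields a -49.7 kcal/mol reaction energy in electronic energy between the separate, relaxed molecules of the two sides at B3LYP/6-31G(d)//B3LYP-D3(BJ)/def2-SVP in the gas phase. The change of functional at the same basis set gives a -37.7 kcal/mol reaction energy in electronic energy between the separate, relaxed molecules of the two sides at PBE0-D3(BJ)/def2-SVP//B3LYP-D3(BJ)/def2-SVP in the gas phase. The level with another functional and another basis set gives a -37.0 kcal/mol reaction energy in electronic energy between the separate, relaxed molecules of the two sides at ωB97M-V/def2-TZVP//B3LYP-D3(BJ)/def2-SVP in the gas phase. The remaining pair of levels comes to a -37.4 kcal/mol reaction energy in electronic energy between the separate, relaxed molecules of the two sides at ωB97X-D/6-311+G(d,p)//B3LYP-D3(BJ)/def2-SVP in the gas phase and a -38.4 kcal/mol reaction energy in electronic energy between the separate, relaxed molecules of the two sides at ωB97X-D/def2-SVP//B3LYP-D3(BJ)/def2-SVP in the gas phase.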